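`FC(F)(F)[C:1]#[CH:2].Cl[B:8](Cl)[Cl:6]>>FC(F)(F)/[C:1](=[CH:2]/[Cl:6])[B:8](Cl)Cl`

`c1csc([C:1]#[CH:2])c1.Cl[B:8](Cl)[Cl:6]>>Cl[B:8](Cl)/[C:1](c1cccs1)=[CH:2]\[Cl:6]`

Each of the two reactions drawn here, read from left to right, is a haloboration of an alkyne, boron and the halogen adding to one side over four centres.

The one change between the two structures is the group on C1: three fluorines on one carbon in the trifluoromethyl member, a thiophene ring bound through the carbon next to its sulfur in the 2-thienyl member. That ring has five atoms, one of them sulfur. In each member the alkyne is terminal: C1 and C2 are joined by a triple bond, and C2 carries a hydrogen. The partner in both is boron trichloride, with B8 bonded to three chlorines, one of them Cl6. The bond changes are the same for both members: C1-B8 forms, C2-Cl6 forms and B8-Cl6 breaks. C1-C2 is drawn triple on the left and double on the right. The changed group therefore sits directly on a reacting atom, C1, the carbon that takes boron, and one bond away from C2, the carbon that takes chlorine. Each product is an alkene: C1 holds the changed group and a boron with its two remaining chlorines, while C2 holds Cl6 and the hydrogen. As drawn, B8 and Cl6 stand cis across C1-C2 in both products.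

No lower barrier is named where the two lie within 1.0 kcal/mol; the barriers are told at B3LYP-D3(BJ)/def2-SVP, in the gas phase, all of them; both kinds of energy rest on the geometries computed at B3LYP-D3(BJ)/def2-SVP, and the harmonic frequencies are computed there too; for either member a barrier is the height above the separated molecules; a zero-point-corrected energy holds the electronic energy and the zero-point energy of the harmonic vibrations.

The trifluoromethyl member's barrier stands at 18.0 kcal/mol and the 2-thienyl member's at 15.3 kcal/mol in electronic energy; the gap is 2.7 kcal/mol, and the lower barrier is the 2-thienyl member's.

In the zero-point-corrected energy one finds a barrier of 18.3 kcal/mol for the trifluoromethyl member and of 15.6 kcal/mol for the 2-thienyl member: the two lie 2.7 kcal/mol apart, and the 2-thienyl member has the lower barrier.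

From electronic energy to the zero-point-corrected energy the trifluoromethyl member's barrier moves by +0.3 kcal/mol and the 2-thienyl member's by +0.3 kcal/mol; the gap, the 2-thienyl member's barrier less the trifluoromethyl member's, stays at -2.7 kcal/mol: no move, to the tenth.

Among 35 counted pairs that 39 reactions of the class form, by size, the median move is 0.5 kcal/mol for a barrier and 0.1 kcal/mol for a gap, and eight gaps of ten move by 0.4 kcal/mol or less; among the 30 pairs with a called gap in electronic energy the order is the same in the zero-point-corrected energy for 29, the other way round for none and too close to call for 1; this pair is one of those counted.

As for a further pair of this class, the gap in the zero-point-corrected energy is usually found within 0.4 kcal/mol of the gap in electronic energy; against a gap's 0.1 kcal/mol, a barrier's own median move is 0.5 kcal/mol: twice as much or more; none of these numbers says how accurate the harmonic treatment is.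

The gap of this pair moves by 0.0 kcal/mol, which lies within the 0.4 kcal/mol of eight in ten; the 2-thienyl member has the lower barrier in electronic energy and in the zero-point-corrected energy alike: the order holds.

How often such an estimate holds was counted on some computed cases of the class; for further cases it may hold less often.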